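`C[S@@:6]([CH2:7][CH3:9])=[N:8]S(=O)(=O)C(F)(F)F`

H9-N8 is the new bond on the product side, while H9-C9 and C7-S6 are gone, in the reaction `C[S@@:6]([CH2:7][CH3:9])=[N:8]S(=O)(=O)C(F)(F)F>>[CH2:9]=[CH2:7].C[S:6][NH:8]S(=O)(=O)C(F)(F)F`. The step drawn here, read from left to right, is a syn elimination of a sulfilimine over five centres, the nitrogen taking the beta hydrogen, giving an alkene and a sulfenamide. The reactant `[CH3:9][CH2:7][S@:6](C)=[N:8]S(=O)(=O)C(F)(F)F` is a sulfilimine whose sulfur, S6, has three partners: a methyl group, an ethyl group attached through C7, and N8, joined by a bond drawn double. S6 is drawn with a defined configuration. Within the ethyl group, C7 is the methylene carbon on S6, and C9 is the terminal methyl carbon, which bears H9 among its three hydrogens. N8 bears no hydrogen in the reactant; its other partner is the sulfur of a trifluoromethylsulfonyl group. The product side holds two separate molecules. One is ethene, `[CH2:9]=[CH2:7]`, built from C7 and C9, each now a methylene end, and C9-C7 rises to a double bond. The other is the sulfenamide `C[S:6][NH:8]S(=O)(=O)C(F)(F)F`, in which S6 has two single bonds, one to the methyl carbon and one to N8. N8 there carries the former H9, which has passed from C9, and the sulfonyl sulfur. Both levels are run on one set of geometries, from B3LYP-D3(BJ)/def2-SVP; by reaction energy is meant the difference between the separate, relaxed molecules of the two sides; the comparison is of electronic energies in the gas phase. This step's reaction energy reads 10.4 kcal/mol at M06-2X/def2-TZVP and 11.0 kcal/mol at ωB97M-V/def2-TZVP, a shift of +0.6 kcal/mol. In this class, with 39 steps counted, the median shift is +1.1 kcal/mol, with eight of ten between +0.5 kcal/mol and +1.5 kcal/mol; this step, one of those counted, lies inside that span. On a further step of the class, the reaction energy at ωB97M-V/def2-TZVP is estimated as the one at M06-2X/def2-TZVP plus 1.1 kcal/mol; the margin is 0.6 kcal/mol, as far as that span reaches from the median; such a margin covers the move from one level to the other and says nothing of the error left at the second. This step by the rule: 10.4 kcal/mol plus 1.1 kcal/mol comes to 11.5 kcal/mol; the calculation at ωB97M-V/def2-TZVP has 11.0 kcal/mol; 0.5 kcal/mol apart, inside the margin.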